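`Nc1o[cH:9][n:1][cH:6]1`

An amino group sits on the ring carbon next to C6 in the reaction as drawn, `Nc1o[cH:9][n:1][cH:6]1>>Nc1[o+][cH:9][nH:1][c-:6]1`. The class of this step gathers steps that start from one molecule, drawn from two public data sets and recomputed alike, in each of which, as here, a hydrogen-nitrogen bond forms and a carbon-hydrogen bond breaks. For the class it counts which bonds change and which of them share an atom, nothing else in the molecule; no member has more than 9 non-hydrogen atoms.

What is the reactant? It is a single neutral molecule, an oxazole: a five-membered ring of three carbons, one nitrogen and one oxygen, with the amino group as its only substituent.

What stands at each reacting atom? C6 bears H6 and is bonded to N1 on one side and to the amino-bearing carbon on the other. N1 carries no hydrogen, and its two ring neighbours are C6 and C9. C9 bears a hydrogen of its own and links N1 to the ring oxygen.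

Which bonds change? H6 passes from C6 to N1, the atom directly beside it, so C6-H6 breaks and N1-H6 forms. The hydrogen travels between two atoms that are bonded to each other.

What is new in the product? N1 now bears the former H6, C6 bears no hydrogen and carries a formal negative charge, and the ring oxygen carries a formal positive charge.

Both barriers are electronic energies in the gas phase, counted from the minimum at the reactant end of the path, on geometries from B3LYP-D3(BJ)/def2-SVP.

-0.3 kcal/mol: by so much this step's barrier moves from M06-2X/def2-TZVP, 90.2 kcal/mol, to ωB97M-V/def2-TZVP, 89.9 kcal/mol. Over 223 steps of the class, computed alike, that change has a median of -1.2 kcal/mol; its middle eight tenths run from -2.5 kcal/mol to 0.0 kcal/mol: this step lies inside that span. The class's median move, -1.2 kcal/mol, is smaller than the allowance, so it is the allowance that counts; the barrier at ωB97M-V/def2-TZVP of a next step computed alike is estimated by its barrier at M06-2X/def2-TZVP with the class's median added, give or take 1.3 kcal/mol: the sum lay that near in eight of ten or more of the steps counted. Left as it stands, this step's 90.2 kcal/mol at M06-2X/def2-TZVP lies 0.3 kcal/mol from its barrier at ωB97M-V/def2-TZVP; adding the median gives 89.0 kcal/mol and leaves 0.9 kcal/mol: within the allowance; for this one step adding the median widens the miss. The 223 steps counted include this step.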